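On seeing `CC[C:2]#[N+:5][CH2-:1].Fc1ccc([C:3]#[CH:6])cc1>>CC[C:2]1=[N:5][CH2:1][CH:6]=[C:3]1c1ccc(F)cc1` the forecaster thought that the negatively charged methylene carbon C1 would be the nucleophilic end of the dipole, a premise that is probably mistaken, since in a simple nitrile ylide that end is usually the nitrile carbon, here C2. As drawn, from left to right, this step is a 1,3-dipolar cycloaddition of a nitrile ylide to an alkyne. Partner A is `[CH2-:1][N+:5]#[C:2]CC`, which bears C1, C2 and N5, and partner B is `[CH:6]#[C:3]c1ccc(F)cc1`, which bears C3 and C6.

What can be read off the drawing before anything is computed? N5 stands between C1 and C2, and it carries the formal positive charge. C2 bears the ethyl group. C3 bears the fluorinated aryl ring, and C6 bears a single hydrogen. Two bonds form in this step, C1-C6 and C2-C3. The product holds a five-membered ring with one carbon-nitrogen double bond and one carbon-carbon double bond.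

Which contact should carry the step? The forecaster reasoned that donation from the dipole into the empty orbital of the alkyne would govern the reaction. It reasoned that the largest lobe of this orbital would sit on the terminal carbon C6. It concluded that C1 with C6 should be the dominant interaction. The forecaster expected C1-C6 to be considerably more advanced than C2-C3 at the transition state. The aryl ring on C3 should stabilise whatever partial charge or radical character developed there. The ethyl group on C2 would add mild hindrance to C2-C3.

How high should the climb be, and what should the transition state look like? The forecaster reasoned that a very reactive dipole and an open alkyne end at C6 should give a low barrier above the complex of the two partners. A low barrier on a very exothermic ring closure should mean an early transition state. Both forming bonds would still be long there. C1-C6 should be the shorter of the two, and C2-C3 should be clearly the longer.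

Now the calculation, and with it the shape of the path. The path has a single stage, and its saddle point has a single imaginary frequency of 327i cm-1.

How long are the two forming bonds at that saddle point? The optimised structure has a C2-C3 distance of 2.48 Å at the transition state. The forecast of 2.90 Å for C2-C3 was 0.42 Å too long. The other forming bond stands at a C1-C6 distance of 2.49 Å. The forecast of 2.20 Å for C1-C6 was 0.29 Å too short. For scale, the finished ring holds a C2-C3 distance of 1.50 Å at the product end of the path and a C1-C6 distance of 1.50 Å.

The next question concerns bonding, and for it the charges are IAO charges and the bond orders are of Wiberg's kind, in the IAO basis, at B3LYP-D3(BJ)/def2-SVP. How far have the forming bonds come? The saddle point carries a bond order of 0.16 for C2-C3 at the transition state and a bond order of 0.22 for C1-C6. Of the bonds already present in the partners, the calculation shows a bond order of 2.61 for C3-C6 and a bond order of 1.43 for C1-N5. The two forming bonds have made 18% of their change in bond order on average. The blind forecast that the transition state would be early holds: the saddle point is early.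

What does the motion across the saddle point look like? C2-C3 makes up 27% of the stretching of the two forming bonds in the imaginary mode. C1-C6 makes up 73% of the stretching of the two forming bonds in the imaginary mode.

Where do the frontier orbitals of the two molecules lie? Partner A has the HOMO of partner A at -5.3 eV at B3LYP-D3(BJ)/def2-SVP and the LUMO of partner A at -0.1 eV at B3LYP-D3(BJ)/def2-SVP. Partner B has the HOMO of partner B at -6.5 eV at B3LYP-D3(BJ)/def2-SVP and the LUMO of partner B at -1.1 eV at B3LYP-D3(BJ)/def2-SVP. Pairing them across the two molecules, the gap from the HOMO of partner B to the LUMO of partner A at B3LYP-D3(BJ)/def2-SVP, 6.5 eV, is larger than the gap from the HOMO of partner A to the LUMO of partner B at B3LYP-D3(BJ)/def2-SVP, 4.2 eV.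

Does charge pass between the molecules at the saddle point? Partner A has given up 0.15 e of charge at the transition state, and partner B has taken up 0.15 e of charge at the transition state.

What does it cost to bend the two molecules into this geometry? From here on energies enter the account, and unless the sentence names something else, read every energy as electronic energy at ωB97M-V/def2-TZVP on geometries from B3LYP-D3(BJ)/def2-SVP in the gas phase and every barrier as measured from the complex of the two partners. On the cost of bending, the electronic distortion energy of partner A at B3LYP-D3(BJ)/def2-SVP in the gas phase, 10.1 kcal/mol, is larger than that of partner B, 5.3 kcal/mol. Set against that cost stands an electronic interaction energy of -11.2 kcal/mol between the two distorted partners at the transition state at B3LYP-D3(BJ)/def2-SVP in the gas phase. The 10.1 kcal/mol of electronic energy to distort partner A, the 5.3 kcal/mol of electronic energy to distort partner B and the electronic interaction energy of -11.2 kcal/mol between them add up to the barrier of 4.2 kcal/mol in electronic energy above the separated molecules at B3LYP-D3(BJ)/def2-SVP in the gas phase.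

How much energy does the whole ring closure release? The calculation gives a -90.4 kcal/mol reaction energy at ωB97M-V/def2-TZVP//B3LYP-D3(BJ)/def2-SVP in the gas phase, in electronic energy, between the minima at the two ends of the path.

One question remains: how high is the climb from the complex? The computed answer is a barrier of 12.4 kcal/mol at ωB97M-V/def2-TZVP//B3LYP-D3(BJ)/def2-SVP in the gas phase, in electronic energy, above the complex of the two partners. The blind forecast of 10.0 kcal/mol for the barrier in electronic energy above the complex of the two partners at ωB97M-V/def2-TZVP//B3LYP-D3(BJ)/def2-SVP in the gas phase was 2.4 kcal/mol too low.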